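`c1cncc([C:6]2=[CH:2][C:5](=[O:8])[C:10](=[O:3])[O:7]2)c1>>c1cncc([C:6]([CH:2]=[C:5]=[O:8])=[O:7])c1.[C-:10]#[O+:3]`

`FC(F)[C:6]1=[CH:2][C:5](=[O:8])[C:10](=[O:3])[O:7]1>>FC(F)[C:6]([CH:2]=[C:5]=[O:8])=[O:7].[C-:10]#[O+:3]`

Taken from left to right as drawn, the one reaction is a loss of carbon monoxide from a furan-2,3-dione to an alpha-oxoketene and so is the other.

Common to both reactions is the five-membered ring of the left-hand side, and the same two ring bonds are gone on the right-hand side. The ring atoms run C6, C2, C5, C10 and O7, with O3 as a carbonyl oxygen on C10 and O8 as a carbonyl oxygen on C5. The right-hand side of each reaction holds two molecules, an open-chain alpha-oxoketene and carbon monoxide. O7-C10 and C10-C5 are the broken bonds, and C10 and O3 stand apart as carbon monoxide. Every bond of the right-hand side joins atoms already bonded on the left-hand side. O7-C6 rises to a double bond, and C6 is a ketone carbon. C5-C2 rises to a double bond, and C2, C5 and O8 form the ketene unit. C2-C6 drops to a single bond. C10-O3, a double bond on the left-hand side, is the triple bond of carbon monoxide.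

The one group changed is the substituent on C6: the 3-pyridyl member carries the 3-pyridyl group, the difluoromethyl member the difluoromethyl group. On the left-hand side this group sits on C6, an atom whose bonds to O7 and C2 change and which stands next to O7, one end of the broken bond O7-C10. On the right-hand side it sits on C6 of the alpha-oxoketene, the ketone carbon.

Structures are not part of the comparison: reactants and products are those optimised at B3LYP-D3(BJ)/def2-SVP for both levels; a reaction energy is, for both members, the difference between the separate, relaxed molecules of the two sides, left-hand side subtracted from right-hand side; reaction energies are ranked with their signs, the more negative being the lower, and not ranked at 1.0 kcal/mol or less apart; the reaction energies compared are electronic ones, for the gas phase.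

At M06-2X/def2-TZVP the reaction energy of the 3-pyridyl member is 14.2 kcal/mol and that of the difluoromethyl member 10.0 kcal/mol; the two differ by 4.2 kcal/mol, with the difluoromethyl member the lower.

The reaction energies at ωB97M-V/def2-TZVP are 13.4 kcal/mol (the 3-pyridyl member) and 9.9 kcal/mol (the difluoromethyl member), so that the difluoromethyl member lies 3.5 kcal/mol lower.

The difference, the difluoromethyl member's reaction energy less the 3-pyridyl member's, is what a formal exchange would cost or give: the difluoromethyl member's reaction forwards together with the 3-pyridyl member's backwards.

From M06-2X/def2-TZVP to ωB97M-V/def2-TZVP, -0.8 kcal/mol is the shift of the 3-pyridyl member's reaction energy and -0.1 kcal/mol that of the difluoromethyl member's; that takes the difference from -4.2 kcal/mol to -3.5 kcal/mol: a change of 0.7 kcal/mol.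

Within the class (345 counted pairs from 238 reactions), one reaction energy shifts by 0.6 kcal/mol and a pair's difference by 0.2 kcal/mol (median sizes); in eight pairs out of ten the difference changes by 0.7 kcal/mol at most; 197 pairs can be ranked at M06-2X/def2-TZVP, and at ωB97M-V/def2-TZVP the ranking is unchanged in 184, reversed in none and lost, as too close, in 13; this pair is part of that count.

On a further pair from this class, the difference at M06-2X/def2-TZVP is kept as the estimate at ωB97M-V/def2-TZVP, with 0.7 kcal/mol either way covering eight cases out of ten; the ranking is kept in 184 of 197 ranked pairs; for a single reaction energy the median shift is 0.6 kcal/mol, two times the difference's 0.2 kcal/mol or more; whether either level is right in itself, these counts do not say.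

Held against that rule, this pair's difference changes by 0.7 kcal/mol, within the rule's 0.7 kcal/mol; at M06-2X/def2-TZVP as at ωB97M-V/def2-TZVP, the lower reaction energy belongs to the difluoromethyl member.

How often such an estimate holds was counted on some computed cases of the class; for further cases it may hold less often.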